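`FC(F)(F)c1cccc([N:3]=[N+:5]=[N-:1])c1.CS(=O)(=O)[C:7]#[N:2]`

Question: what does this step do to its atoms, and what does the calculation give for its two sides?

Answer: on the reacting atoms sit a benzene ring, at N3, and a methylsulfonyl group, at C7: `FC(F)(F)c1cccc([N:3]=[N+:5]=[N-:1])c1.CS(=O)(=O)[C:7]#[N:2]>>CS(=O)(=O)[c:7]1[n:3](-c2cccc(C(F)(F)F)c2)[n:5][n:1][n:2]1`.

As drawn, from left to right, this step is a 1,3-dipolar cycloaddition of an organic azide to a cyano group.

The left side holds two molecules. One, `[N-:1]=[N+:5]=[N:3]c1cccc(C(F)(F)F)c1`, is an aryl azide: the benzene ring is bound to the azide chain through N3, the chain runs N3, N5, N1, and a trifluoromethyl group stands meta to it on the ring. The other, `CS(=O)(=O)[C:7]#[N:2]`, is methanesulfonyl cyanide: its cyano group is C7 and N2, and C7 is bound to the sulfur of the methylsulfonyl group. N1 and N2 are the open ends of their chains and carry no substituent. The azide chain is drawn with a formal plus on N5 and a formal minus on N1.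

The right side holds one molecule, `CS(=O)(=O)[c:7]1[n:2][n:1][n:5][n:3]1-c1cccc(C(F)(F)F)c1`, a tetrazole, drawn with no formal charges. Two bonds are new there, and each links the two molecules of the left side: N3-C7 joins the nitrogen bearing the benzene ring to the cyano carbon, and N1-N2 joins the terminal azide nitrogen to the cyano nitrogen. No bond is gone as drawn. C7-N2, the triple bond of the cyano group, and N5-N1, the terminal bond of the azide chain, both stand in the new ring on the product side. That ring has five atoms, four nitrogens and one carbon.

The class is one in which two molecules become one; each reaction energy is the difference between the separate, relaxed molecules of the two sides: what the product side has, less what the reactant side has; the level is B3LYP-D3(BJ)/def2-SVP in the gas phase, for geometries and harmonic frequencies too; ideal gases, 1 atm for each species, 298.15 K: so the free energies are defined; the entropy term is the step's change of entropy times minus the temperature, and entropy that is lost gives that term a plus sign.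

The correction of this step is +17.5 kcal/mol: its reaction energy is -38.1 kcal/mol in electronic energy and -20.6 kcal/mol in free energy.

By itself the entropy term is +14.6 kcal/mol: of two molecules' translation and rotation only one molecule's is left in the product; beside the entropy term stands +2.9 kcal/mol of zero-point energy and thermal enthalpy.

Across all classes, over 30,148 computed steps in which two molecules become one (none larger than 28 non-hydrogen atoms), the corrections have +18.1 kcal/mol as their median, and four in five of them lie from +16.0 kcal/mol to +19.8 kcal/mol; where no class is known, the rule by the count of molecules serves: add 18.1 kcal/mol to the electronic reaction energy and keep a margin of 2.1 kcal/mol. The margin is too narrow for some kinds of joining, though, whose correction is only about 15 kcal/mol.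

Within the class, over 31 counted steps, the correction has its median at +17.5 kcal/mol; +16.9 kcal/mol to +18.2 kcal/mol holds four of five; this step's own correction lies inside that range.

The class's rule gives a further step's reaction energy in free energy as its electronic reaction energy plus 17.5 kcal/mol, and its margin is 0.7 kcal/mol, the greatest distance from the median inside that range; at least four in five of the counted steps lie within it; such a margin covers the correction alone and says nothing of how accurate either reaction energy is.

This step by the count of molecules: -20.0 kcal/mol, against -20.6 kcal/mol from the calculation, a gap of 0.6 kcal/mol, inside the count's margin of 2.1 kcal/mol.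

With the class's median, -38.1 kcal/mol plus 17.5 kcal/mol, the estimate for this step, -20.6 kcal/mol, meets the computed value to the tenth; on this step the class's rule is the closer of the two.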